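I start with what is drawn: `C1C[C:2](=[CH2:8])[C:5]1=[CH2:6].CC(=O)OC[CH:3]=[O:9]>>CC(=O)OC[C@H:3]1[CH2:6][C:5]2=[C:2](CC2)[CH2:8][O:9]1`. C3 is the aldehyde carbon and O9 is its oxygen. In `CC(=O)OC[CH:3]=[O:9]` C3 carries the acetoxymethyl group, a saturated carbon bearing an ester oxygen. In `[O:9]=[CH:3]c1ncco1` C3 carries the oxazol-2-yl group, joined through the ring carbon between the ring oxygen and the ring nitrogen. That is the one change, and it sits directly on an atom that gains a bond. The other partner, `[CH2:6]=[C:5]1CC[C:2]1=[CH2:8]`, stands in both members. Its two methylene ends, C6 and C8, sit on C5 and C2, neighbours in a four-membered ring. I commit to the bonds. C6-C3 forms and C8-O9 forms. C3-O9 drops to a single bond, C6-C5 and C2-C8 drop to single bonds, and C5-C2 rises to a double bond.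

The forecaster reasoned that the barrier would hang on how electrophilic the aldehyde was. It reasoned that the acetoxymethyl group would withdraw only inductively through a single bond and could delocalize no charge from C3. The forecaster expected the oxazol-2-yl ring to be electron-poor and conjugated with the carbonyl. It thought that ring would lower the carbonyl acceptor orbital more strongly than a saturated group would. It thought the ring could also spread out partial charge at C3. The forecaster judged that the conjugation lost on the way to the product would matter less than those gains. The forecaster concluded that the oxazol-2-yl aldehyde would have the lower barrier, and it guessed a size for the gap.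

What follows is electronic energy at ωB97M-V/def2-TZVP on geometries from B3LYP-D3(BJ)/def2-SVP in the gas phase, with each barrier counted from the separated molecules, wherever nothing else is named. The blind forecast that the oxazol-2-yl member would have the lower barrier holds: the barrier in electronic energy above the separated molecules at ωB97M-V/def2-TZVP//B3LYP-D3(BJ)/def2-SVP in the gas phase for the acetoxymethyl member, 25.1 kcal/mol, is higher than that for the oxazol-2-yl member, 23.4 kcal/mol. On the size of that gap, the blind forecast of 2.0 kcal/mol for the gap by which the oxazol-2-yl member would lie below the other, both barriers taken in electronic energy above the separated molecules at ωB97M-V/def2-TZVP//B3LYP-D3(BJ)/def2-SVP in the gas phase, came out 0.3 kcal/mol too large, which counts as a hit. Going from the acetoxymethyl group to the oxazol-2-yl group on C3, the barrier in electronic energy above the separated molecules at ωB97M-V/def2-TZVP//B3LYP-D3(BJ)/def2-SVP in the gas phase of the oxazol-2-yl member lies 1.7 kcal/mol below that of the acetoxymethyl member.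

Now I turn to the transition states. Both are exo, with six reacting atoms in the ring. C3 carries the group that changed, and I take its bond to C6 now. C6-C3 at the transition state of the acetoxymethyl member, 2.04 Å, is shorter than that bond at the transition state of the oxazol-2-yl member, 2.11 Å. Next I take the other forming bond, at the oxygen attached to C3. C8-O9 at the transition state of the acetoxymethyl member, 2.02 Å, is longer than that bond at the transition state of the oxazol-2-yl member, 1.92 Å.

Lengths are one measure and bond orders are another. By bond order is meant the Wiberg bond order in the IAO basis, at B3LYP-D3(BJ)/def2-SVP. The mean share of their change in bond order that the two forming bonds have made at the transition state of the acetoxymethyl member, 44%, and that at the transition state of the oxazol-2-yl member, 46%, are about the same. The transition state is central in both members. How evenly do the two bonds change? The synchronicity at the transition state of the acetoxymethyl member, 0.87, is smaller than that at the transition state of the oxazol-2-yl member, 0.99.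

The step ends at `CC(=O)OC[C@H]1CC2=C(CC2)CO1` for the acetoxymethyl member and at `c1coc([C@@H]2CC3=C(CC3)CO2)n1` for the oxazol-2-yl member. The reaction energy in electronic energy between the separate, relaxed molecules of the two sides at ωB97M-V/def2-TZVP//B3LYP-D3(BJ)/def2-SVP in the gas phase for the acetoxymethyl member, -24.2 kcal/mol, and that for the oxazol-2-yl member, -24.7 kcal/mol, are about the same. Then I return to the two barriers. The barrier in electronic energy above the separated molecules at B3LYP-D3(BJ)/def2-SVP in the gas phase for the acetoxymethyl member, 19.1 kcal/mol, and that for the oxazol-2-yl member, 18.5 kcal/mol, are about the same.

Does the C6-C3 distance at the transition state go along with the barrier here?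

In this pair the lower barrier in electronic energy above the separated molecules at ωB97M-V/def2-TZVP//B3LYP-D3(BJ)/def2-SVP in the gas phase goes with the longer C6-C3 distance at the transition state.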